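The ring of atoms in which the bonds change has five members at the saddle point of this reaction: `[CH2:1]=[N+:3]=[N-:9].C[Si](C)(C)[C:7](C)=[CH2:5]>>C[Si](C)(C)[C@:7]1(C)[N:9]=[N:3][CH2:1][CH2:5]1`. Take the two molecules one at a time. One is diazomethane, a chain of three heavy atoms: the methylene carbon C1, the central nitrogen N3 with a formal plus charge, and the end nitrogen N9 with a formal minus charge. C1 is doubly bonded to N3, and N3 is doubly bonded to N9. The other molecule is an alkene with a plain methylene end, C5, and an inner carbon, C7, that carries a methyl group and a trimethylsilyl group. The methyl and the silicon group stay on C7 from start to finish, and none of their bonds appears in the changes drawn.

To get from these two molecules to the product, each end of the three-atom chain has to reach one end of the alkene. The drawn product says which end goes where: the methylene carbon of the diazo unit bonds to the methylene end of the alkene, and the end nitrogen bonds to the carbon that bears the silicon. Both nitrogens stay in the molecule. Read around the product ring as drawn, it runs C7, N9, N3, C1, C5 and back to C7, five atoms with one nitrogen-nitrogen double bond. C1 ends up as a ring methylene, singly bonded to N3 and to C5. The formal charges drawn on N3 and N9 are gone in the product. C7 now carries four different groups: methyl, trimethylsilyl, N9 and C5. What I want next from this ring is the height of its barrier.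

No structure was relaxed in a solvent: each number there rests on single points at the gas-phase geometries and is set against the gas phase; energies are electronic, at B3LYP-D3(BJ)/def2-SVP, the barrier counted from the complex of the two partners; 0.5 kcal/mol or less counts as about the same. The calculation gives this ring closure a barrier of 15.7 kcal/mol in the gas phase. With the conductor-like model, acetonitrile leaves the barrier unchanged to the tenth of a kcal/mol; toluene leaves it unchanged to the tenth of a kcal/mol: both count as about the same as in the gas phase. With SMD, acetonitrile lowers the barrier by 1.0 kcal/mol; toluene lowers it by 0.9 kcal/mol. Between the conductor-like model and SMD the barrier differs most for acetonitrile: by 1.0 kcal/mol, SMD's being the lower. Charges are IAO charges. The labelled atoms are C1, N3 and N9 of the diazo unit and C5 and C7 of the alkene: C1-C5 forms, N9-C7 forms, C1-N3 drops to a single bond, C5-C7 drops to a single bond, and N3-N9 is drawn double on both sides. At the transition state the labelled atoms bear 0.26 e less charge, signs aside, than at the reactant end of the path. Take 100 steps computed alike whose labelled atoms bear over 0.10 e less charge, signs aside, at the transition state: acetonitrile in the conductor-like model lowers the barrier in 31 of them, leaves it about the same in 36 and raises it in 33; this step is among the 36 with about the same barrier; in SMD acetonitrile lowers this step's barrier.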